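We begin with a benzimidazole and a benzothiophene, joined by a single bond that runs from a ring nitrogen of the benzimidazole to a carbon on the benzo ring of the benzothiophene: `[cH:3]1[n:7](-[c:1]2[c:9]([F:2])c(F)c3cc(C(=O)c4ccccc4)sc3[c:8]2[F:10])[c:4]2c(ccc[cH:6]2)n1`. Out on the thiophene ring sits a benzoyl group, well away from the join, while the benzo ring carries fluorines.

Both geometries and energies were produced by OrbMol v2 (a neural network potential). We put a finger on the join and ask what the drawing lets move. No bond forms or breaks: this is the passage of two linked aromatic rings through one plane. Our axis is N7-C1, and we walk around it, reading each neighbour in turn. Around N7-C1, C9 bears a fluorine, C8 bears a fluorine, C4 belongs to a fused ring and C3 bears a hydrogen. The labels give us the atoms to watch: H3 sits on C3, in the imidazole ring between its nitrogens, and H6 sits on the benzo carbon bonded to C4. The benzimidazole brings a different edge on each flank of the axis.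

Now we write our questions on the board. How far do the rings turn from one another at each of the three points? When they come through one plane, which edge meets which fluorine? How near do the hydrogens come to the fluorines? Does the bond N7-C1 respond, and does the angle at C1 open? Do start and end lie level, and what does the climb cost?

We take the shape first. Before the turn the twist about N7-C1 is about 60°, at the transition state 0°, after the turn about 60°. At the saddle point C4 faces C8 and C3 faces C9. At the transition state the dihedral angle C4-N7-C1-C9 comes to 180°. Now we look at both flanks of the saddle point in turn. Where C4 passes C8, H6···F10 closes to 1.93 Å in the transition state. Where C3 passes C9, H3···F2 closes to 1.91 Å in the transition structure. Next we turn to the axis and the angle beside it. N7-C1 measures 1.42 Å at the saddle, against 1.41 Å before the turn and 1.40 Å after the turn. The angle N7-C1-C8 moves from 121° through 125° in the transition structure to 121°.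

The potential was built to copy ωB97M-V in def2-TZVPD. With the shape on the board, we move to the energy column. The zero is the starting form, with gas-phase electronic energy, unless said otherwise. End minus start comes to 0.0 kcal/mol in electronic energy, and the two count as level. In free energy at 298 K the end lies at 0.0 kcal/mol against the start. The way up takes a climb of 13.5 kcal/mol in electronic energy to the saddle point, and the same saddle point carries a free energy barrier of 14.2 kcal/mol at 298 K (Grimme's treatment of low modes). The path was followed from one initial conformer. We step back and look again at the two flanks of the axis, with C3 and C4 on the benzimidazole and C8 and C9 on the benzo ring. Only this passage was computed, not the one that brings C4 past C9.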